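Which bonds change when this peracid meets this alkene, in what sequence, and how high is the climb?

Let us start with what the drawing gives us. The alkene is `C[C:7](C)=[CH:8]C(F)(F)F`. Its double bond joins C7 and C8; C7 carries two methyl groups, and C8 carries one hydrogen and a trifluoromethyl group. The peracid is `C[C:1](=[O:2])[O:4][OH:3]`. Its chain runs from the hydrogen H3 to O3, from O3 to O4, and from O4 to C1, and C1 also carries the carbonyl oxygen O2 and a methyl group. The step as drawn is `C[C:7](C)=[CH:8]C(F)(F)F.C[C:1](=[O:2])[O:4][OH:3]>>C[C:7]1(C)[C@H:8](C(F)(F)F)[O:3]1.C[C:1]([OH:2])=[O:4]`.

The step drawn here, read from left to right, is an epoxidation of an alkene by a peracid (the Prilezhaev reaction).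

Now compare the two sides. O3 leaves the peracid and ends up joined to both C7 and C8, so C7-O3 and C8-O3 form. O3-O4 breaks. O3-H3 breaks too, and H3 moves to O2, where H3-O2 forms. So three bonds form and two break.

Here is what someone would reason from these structures alone, with no calculation at hand. The forecaster reasoned that the whole change would run in one stage through a single transition state. It reasoned that the weak peroxide bond would need to stretch to make O3 electrophilic, and that the bond to the deactivated carbon C8 would lag. The forecaster concluded that O3-O4 would change before C8-O3. The forecaster argued that the trifluoromethyl group should raise the barrier noticeably, while the two methyl groups on C7 should partly compensate. The forecaster expected a central transition state, since the reaction should be exothermic while the deactivated alkene should push it later.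

Now we can follow the path itself, and two conventions come first. Unless the sentence names something else, read every energy as electronic energy at B3LYP-D3(BJ)/def2-SVP in the gas phase and every barrier as measured from the complex of the two partners. By bond order is meant the Wiberg bond order in the IAO basis.

Start with O3 and its contacts to C7, C8 and O4, and with H3 between O3 and O2. At 25% of the stretch of the path in which the bonds change, the electronic energy at B3LYP-D3(BJ)/def2-SVP in the gas phase is 19.5 kcal/mol above the complex of the two partners, with C7-O3 at 2.34 Å (bond order 0.13), C8-O3 at 2.10 Å (0.20), H3-O2 at 1.62 Å (0.15), O3-H3 at 1.00 Å (0.72), O3-O4 at 1.70 Å (0.70). C8-O3 is ahead of C7-O3, so between these two bonds the guess that the bond to C8 would lag does not hold.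

Where does the transition state lie? The transition state lies at 41% of the stretch of the path in which the bonds change. The blind forecast that the transition state would be central does not hold: judged by how far the bond changes have come at the transition state, 29% on average (under 40% early, over 60% late), the transition state is early; the per cent of the stretch says where it lies on the way, which is another measure.

How high is that point? The calculation finds a barrier that comes to 30.4 kcal/mol in electronic energy above the complex of the two partners at ωB97M-V/def2-TZVP//B3LYP-D3(BJ)/def2-SVP in the gas phase. Beside it stands a barrier that comes to 21.9 kcal/mol in electronic energy above the complex of the two partners at B3LYP-D3(BJ)/def2-SVP in the gas phase. The blind forecast of 19.0 kcal/mol for the barrier in electronic energy above the complex of the two partners at B3LYP-D3(BJ)/def2-SVP in the gas phase proved 2.9 kcal/mol too low.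

Do the bonds change together or one after the other? Along the path O3-O4 changes before C7-O3, and along the path O3-H3 lags behind O3-O4. Along the path H3-O2 and O3-H3 change together. On the remaining pair, the blind forecast that O3-O4 would change before C8-O3 along the path has the numbers leaning for it: the bond orders early on the path put O3-O4 ahead, though not by enough on every measure for a firm call.

Now turn to H3, and to the contacts from O3 to C7 and C8. At 97% of the stretch of the path in which the bonds change, the electronic energy at B3LYP-D3(BJ)/def2-SVP in the gas phase is 23.9 kcal/mol below the complex of the two partners, with C7-O3 at 1.76 Å (bond order 0.73), C8-O3 at 1.41 Å (0.95), H3-O2 at 1.00 Å (0.71), O3-H3 at 1.61 Å (0.15), O3-O4 at 2.35 Å (0.02). From the point at 97% of that stretch the energy has 29.2 kcal/mol yet to fall to the minimum at the product end of the path. The step has a reaction energy of -53.1 kcal/mol in electronic energy between the minima at the two ends of the path at B3LYP-D3(BJ)/def2-SVP in the gas phase. The blind forecast that the path would run in one stage holds: the path has a single stage.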